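`CC(=O)[C@@H:5]1[CH:2]=[CH:8][CH2:3][N:7]=[N:4]1`

An acetyl group sits on C5 of `CC(=O)[C@@H:5]1[CH:2]=[CH:8][CH2:3][N:7]=[N:4]1`, beside one hydrogen, and C5 is the one stereocentre of the molecule. Its ring neighbours are N4 and C2. C3, the other carbon bonded to nitrogen, is a methylene carbon. Drawn in full, the step is `CC(=O)[C@@H:5]1[CH:2]=[CH:8][CH2:3][N:7]=[N:4]1>>CC(=O)/[CH:5]=[CH:2]\[CH:8]=[CH2:3].[N:7]#[N:4]`

The step drawn here, read from left to right, is a retro-Diels-Alder loss of dinitrogen from a 3,6-dihydropyridazine to a diene.

What does the reactant look like as a whole? It is a six-membered ring, running C5, C2, C8, C3, N7, N4 and back to C5. Two of its bonds are double: C2-C8 between carbons and N7-N4 between nitrogens. C2 and C8 each carry one hydrogen, and the two nitrogens carry none. The acetyl group lies outside the ring, and none of its bonds appears among those that change.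

Which bonds break? Two do, C5-N4 and C3-N7, the two ring bonds between carbon and nitrogen. The ring opens at both, and the two nitrogens separate from the four ring carbons. No pair of atoms that is unbonded on the left is bonded on the right.

What becomes of the bonds that remain? Three rise in order and one drops. C5-C2 rises to a double bond. C8-C3 rises to a double bond. C2-C8 drops to a single bond. N7-N4 rises to a triple bond.

What is new on the right? N7 and N4 now form `N#N`, each nitrogen bonded to the other alone. The four carbons form the open chain `[CH2:3]=[CH:8]/[CH:2]=[CH:5]\C(C)=O`, with a terminal methylene at C3. C5 now bears the acetyl group and one hydrogen, and as drawn the acetyl group and C8 stand cis across C5-C2.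

Both barriers count from the reactant at its lowest located minimum, at B3LYP-D3(BJ)/def2-SVP in the gas phase, with geometries and harmonic frequencies of that level; in this class one molecule passes through the saddle point. Zero-point energy is what a molecule's vibrations keep at absolute zero; a barrier takes in its change from starting point to saddle point. A correction of -1.2 kcal/mol leads from 7.5 kcal/mol in electronic energy to 6.3 kcal/mol with zero-point energy. In the 337 reactions counted for this class the median correction is -1.8 kcal/mol, four in five from -2.0 kcal/mol to -1.6 kcal/mol. What to try on a further reaction of the class: take off 1.8 kcal/mol, allow a margin of 0.2 kcal/mol; at least four cases in five stayed inside that. What the median correction gives here, 5.7 kcal/mol, misses the computed 6.3 kcal/mol by 0.6 kcal/mol: outside the margin.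

How often such an estimate holds was counted on some computed cases of the class; for further cases it may hold less often.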